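On seeing the structures, the forecaster thought of a six-membered ring that would have to give up its special stability in order to open. The reactant is `N[c:1]1c[n:3][cH:4][n:2][cH:9]1`, a pyrimidine ring with an amino group on C1, and the product is the open chain `[C-]#[N+]C=NC=CN`. With labels the step reads `N[c:1]1c[n:3][cH:4][n:2][cH:9]1>>N[CH:1]=C[N:3]=[CH:4][N+:2]#[C-:9]`.

What the drawings show is plain enough. In the reactant C1 and C9 are neighbours in the ring, and H9 sits on C9. In the product C1-C9 is broken, C9-H9 is broken, and a new bond C1-H9 has formed. C9 is then bonded to N2 alone, as the terminal carbon of an isocyanide group, and C1 carries both the amino group and the former H9. The three reacting atoms C1, C9 and H9 make a ring of three atoms at the transition state.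

The forecaster reasoned that opening the ring would cost the stabilisation of the cyclic system, and that the isocyanide would be a poor place for the energy to go. It expected the product to sit high above the reactant. The forecaster thought the amino group might help by feeding electron density toward the carbon that receives the hydrogen, but it judged that this help could not make up for what the ring gives away. It also argued that a hydrogen shift across a breaking carbon-carbon bond should be costly in itself. From these thoughts the forecaster concluded that the barrier would be very high.

On the look of the transition state, the forecaster reasoned that a product so high in energy should have a transition state like itself. It expected the ring bond to be stretched beyond a normal single bond. It expected the new bond to hydrogen to be fairly short, with the heavy atoms reorganised to a large extent. The forecaster concluded that the transition state would be late.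

The saddle point and the energies at B97-D3/def2-mSVP are those of the data set of Grambow, Pattanaik and Green: electronic energies with zero-point energy in the gas phase, each side as the set optimised it. The set checked that the motion of the imaginary mode fits the bonds that change and reports no path followed down from the saddle point. Bond orders (Wiberg, IAO basis) and IAO charges are ours, at B3LYP-D3(BJ)/def2-SVP on the set's geometries, as is any energy named at that level.

The geometry comes next. In the reactant the calculation gives C1-C9 at 1.41 Å in the reactant and C9-H9 at 1.09 Å. The saddle point shows 1.81 Å for C1-H9 and 1.10 Å for C9-H9 and 2.27 Å for C1-C9 at the transition state. On the two bonds to the hydrogen: C1-H9 at the transition state, 1.81 Å, is longer than C9-H9, 1.10 Å. The bond orders describe the same three atoms, and the calculation gives a C1-C9 bond order of 0.54 at the transition state and a C1-H9 bond order of 0.11. On how far each bond has come: C1-C9 stands at 61% of its change in bond order, and C1-H9 stands at 12% of its change in bond order. For the bond that the hydrogen gives up, C9-H9 stands at 14% of its change in bond order. As an average, the three forming and breaking bonds have made 29% of their change in bond order on average. The spread among the bonds is expressed by a synchronicity of 0.46 at the transition state.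

Now the energies. The calculation gives a barrier of 95.9 kcal/mol above the reactant. The step as a whole has a 47.9 kcal/mol reaction energy. For the way back the calculation gives a 48.0 kcal/mol reverse barrier above the product.

That leaves the verdicts, item by item. On the barrier: the blind forecast of 88.0 kcal/mol for the barrier lies 7.9 kcal/mol under the calculated value. On the ring bond: the blind forecast of 2.05 Å for C1-C9 at the transition state is 0.22 Å shorter than the calculated value. On the new bond to hydrogen: the forecast of 1.35 Å for C1-H9 is 0.46 Å shorter than the calculated value. On the position of the transition state: the blind forecast that the transition state would be late does not hold: the saddle point is early.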